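`C[C:4](=O)[CH:2](C)C[C:6](=O)[OH:5]`

Begin with the ring of four reacting atoms at the saddle point, C2, C4, O5 and C6, and with the reaction as drawn: `C[C:4](=O)[CH:2](C)C[C:6](=O)[OH:5]>>C[CH:2]1C[C:6]1=O.C[C:4](=O)[OH:5]`. What changes in this step is this: a carbon-carbon bond forms, a carbon-oxygen bond forms, a carbon-carbon bond breaks and a carbon-oxygen bond breaks; the class of this step holds steps that start from one molecule, taken from two public data sets and computed anew, that share one pattern of such changes with it. For the class it counts which bonds change and which of them share an atom, nothing else in the molecule; no member has more than 10 non-hydrogen atoms.

What is the starting molecule? It is a chain of five carbons that holds a ketone and a carboxylic acid. Which atoms react? C2 bears one hydrogen and a methyl group, and it is bonded to the ketone carbon C4 and to a methylene group. C4 carries a methyl group and the ketone oxygen. C6 is the acid carbon: it is bonded to that methylene group, carries a carbonyl oxygen and is bonded to the hydroxyl oxygen O5, which bears the acid hydrogen. Which bonds change? C2-C4 breaks and C6-O5 breaks, while C2-C6 forms and C4-O5 forms. What do you have when the step is over? You have two molecules. One is a methylcyclopropanone: its new three-membered ring consists of C2, C6 and the methylene carbon, and C6 now bears only the carbonyl oxygen as its oxygen. The other is acetic acid, in which C4 now bears O5 as its hydroxyl oxygen.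

In this class one molecule passes through the saddle point; its barriers here are measured from the minimum at the reactant end of the path, at B3LYP-D3(BJ)/def2-SVP, gas phase, on that level's own geometries and harmonic frequencies. Zero-point energy is what a molecule's vibrations keep at absolute zero; a barrier takes in its change from starting point to saddle point. This step's barrier is 95.1 kcal/mol in electronic energy and 91.8 kcal/mol with zero-point energy: a correction of -3.3 kcal/mol. Over 92 counted steps of the class: a median correction of -4.3 kcal/mol, -5.2 kcal/mol to -3.1 kcal/mol for four in five; this step's correction lies inside that range. With 4.3 kcal/mol taken off, the electronic barrier met the barrier with zero-point energy within 1.2 kcal/mol in at least four of five counted steps; the same serves for a further step of the class. Checked on this step itself: 90.8 kcal/mol from the rule, 91.8 kcal/mol from the calculation, a distance of 1.0 kcal/mol, inside the margin.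

How often such an estimate holds was counted on some computed cases of the class; for further cases it may hold less often.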